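The reactant end of the path holds one open-chain molecule, with every bond still as drawn on the left of this step: `C[C:4]#[N+:8][N-:3]/[C:9](C)=[C:2](/CC#N)[CH3:10]>>C/[CH:4]=[N:8]/[N:3]=[C:9](/C)[C:2](CC#N)=[CH2:10]`.

In the reactant, C4 carries a methyl group and is triply bonded to N8, which bears the formal positive charge. N8 is joined to N3, which bears the formal negative charge, and N3 is joined to C9. C9 carries a methyl group of its own and is double-bonded to C2. C2 carries a methylene that bears the cyano group, and it also carries the methyl carbon C10. H10 is one of the hydrogens on C10, and C4 has no hydrogen at all.

The step drawn here, read from left to right, is a [1,6] shift of hydrogen from a methyl group, cis to the dipole on the far carbon of the vinyl group, to the nitrile carbon of an N-vinyl nitrile imine, giving an azine. This shift is one of two rival steps of this nitrile imine, and this calculation does not show it to beat the other, ring closure to a 4H-pyrazole.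

The drawing fixes the bonds in question. The chain runs C10, C2, C9, N3, N8, C4, so H10 travels from one end of it to the other: H10-C10 breaks and H10-C4 forms. C10-C2 rises to a double bond, C9-N3 rises to a double bond, and C2-C9 drops to a single bond. N8-C4 is triple on the left and double on the right. The formal charges on N8 and N3 are gone in the drawn product, where C10 is a methylene end and C4 carries the former H10 beside its methyl group. The drawing leaves open how high the passage of the hydrogen climbs and where on the path the transition state lies.

Here the level is B3LYP-D3(BJ)/def2-SVP in the gas phase, energies are told in electronic energy and a barrier is measured from the minimum at the reactant end of the path, save where something else is named. By bond order is meant the Wiberg bond order in the IAO basis, by charge the IAO charge.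

How do H10-C4 and H10-C10 stand on the way up? At 24% of the stretch of the path in which the bonds change, the electronic energy at B3LYP-D3(BJ)/def2-SVP in the gas phase is 13.6 kcal/mol above the minimum at the reactant end of the path, with H10-C4 at 1.74 Å (bond order 0.12), H10-C10 at 1.13 Å (0.82).

Where does the transition state lie? The transition state is reached at 48% of the stretch of the path in which the bonds change.

And how far have the bond changes come at that point? Judged by how far the bond changes have come at the transition state, 46% on average (under 40% early, over 60% late), the transition state is central; the per cent of the stretch says where it lies on the way, which is another measure. The path has a single stage.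

How high is the barrier? The climb comes out as a 19.4 kcal/mol barrier above the minimum at the reactant end of the path, in electronic energy at B3LYP-D3(BJ)/def2-SVP in the gas phase. Beside it stands a 22.6 kcal/mol barrier above the minimum at the reactant end of the path, in electronic energy at ωB97M-V/def2-TZVP//B3LYP-D3(BJ)/def2-SVP in the gas phase.

Where do H10-C4 and H10-C10 stand on the way down? At 75% of the stretch of the path in which the bonds change, the electronic energy at B3LYP-D3(BJ)/def2-SVP in the gas phase is 9.6 kcal/mol above the minimum at the reactant end of the path, with H10-C4 at 1.12 Å (bond order 0.81), H10-C10 at 1.80 Å (0.10).

The point at 75% of that stretch is not the path's end: its energy stands 31.1 kcal/mol above the minimum at the product end of the path. The step as a whole has a reaction energy of -21.5 kcal/mol between the minima at the two ends of the path, in electronic energy at B3LYP-D3(BJ)/def2-SVP in the gas phase.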